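`CC(C[C:2](N)=[O:1])[NH:9][OH:8]`

I start with the ring of reacting atoms at the saddle point. It has six members: C2, O1, H8, O8, N9, H9. I trace it once round. C2 is joined to O1. O1 reaches for H8. H8 still sits on O8. O8 is joined to N9. N9 carries H9. H9 reaches back to C2. The ring is closed.

Now the molecule itself. The reactant is `CC(C[C:2](N)=[O:1])[NH:9][OH:8]`. One end is an amide carbonyl, C2 with O1. The other end is a hydroxylamine nitrogen, N9, bearing H9 and the hydroxyl group of O8 and H8. Two hydrogens leave that end and arrive at the carbonyl.

I commit to the bond changes. N9-H9 breaks. C2-H9 forms. O8-H8 breaks. O1-H8 forms. C2-O1 drops to a single bond. N9-O8 rises to a double bond. The product is `CC(C[CH:2](N)[OH:1])[N:9]=[O:8]`, a nitroso group at one end and a carbon bearing hydroxyl, amino group and hydrogen at the other.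

The saddle point and the minima on both sides were optimised at B3LYP-D3(BJ)/def2-SVP. Every other level here is a single point on those geometries.

Three questions are open. What does the dispersion term do to the barrier? How much does the barrier move on going to M06-2X/def2-TZVP? How high is the barrier at each level?

I need a convention before any energy: unless something else is named, an energy here is an electronic energy at B3LYP-D3(BJ)/def2-SVP in the gas phase, and a barrier is counted from the minimum at the reactant end of the path.

Shifts come before barriers. I take the dispersion term: at B3LYP-D3(BJ)/def2-SVP, in electronic energy, the D3(BJ) dispersion term moves the barrier, counted from the minimum at the reactant end of the path, by 0.4 kcal/mol, which counts as about the same.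

Next I change the level. The calculation finds that going from B3LYP-D3(BJ)/def2-SVP to M06-2X/def2-TZVP//B3LYP-D3(BJ)/def2-SVP, in electronic energy in the gas phase, raises the barrier, counted from the minimum at the reactant end of the path, by 6.5 kcal/mol.

Now the barriers themselves, in the same order of levels. According to the calculation, the barrier in electronic energy above the minimum at the reactant end of the path in the gas phase, always with the saddle point and the minima on both sides as optimised at B3LYP-D3(BJ)/def2-SVP, comes to 57.7 kcal/mol at B3LYP-D3(BJ)/def2-SVP, 58.0 kcal/mol at B3LYP/def2-SVP and 64.2 kcal/mol at M06-2X/def2-TZVP.

The reaction energy gets its own look. How much energy separates the two ends of the path? At the geometry's own level the calculation gives a reaction energy of 37.8 kcal/mol in electronic energy between the minima at the two ends of the path at B3LYP-D3(BJ)/def2-SVP in the gas phase.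

With the dispersion term left out the calculation gives a reaction energy of 37.8 kcal/mol in electronic energy between the minima at the two ends of the path at B3LYP/def2-SVP//B3LYP-D3(BJ)/def2-SVP in the gas phase.

For the remaining level the calculation gives a reaction energy of 34.8 kcal/mol in electronic energy between the minima at the two ends of the path at M06-2X/def2-TZVP//B3LYP-D3(BJ)/def2-SVP in the gas phase.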